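A: The forecaster could see the structures, the bonds that change, the level, the medium and the question asked. It could see no number of the calculation. The step is `C[C@@H:1]1[CH:4]=[CH:6][C@H:5]1c1ccccc1>>C/[CH:1]=[CH:4]/[CH:6]=[CH:5]/c1ccccc1`. The step drawn here, read from left to right, is an electrocyclic ring opening of a cyclobutene.

B: Which atoms carry the groups, and which bond has to go?

A: The four-membered ring holds C1, C4, C6 and C5. C1 bears a methyl group and C5 a phenyl group, while C4 and C6 share the ring's double bond. C1-C5 breaks. In the drawn product, C1-C4 and C6-C5 are double bonds and C4-C6 is a single bond.

B: How would someone with only those drawings reason toward a barrier?

A: The forecaster reasoned that the climb would come from stretching C1-C5 while the pi system reorganised. It thought the methyl group on C1 would ease that stretch. The forecaster reasoned that the phenyl group on C5 should ease it further because radical-like character at C5 would be stabilised by conjugation with the ring. It inferred one figure for the barrier from these effects.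

B: And what would the transition state look like?

A: The forecaster pictured C1-C5 stretched at that point, with the end carbons partly twisted. It argued that the geometry of the twist would keep the transition state central. It guessed a single length for C1-C5 there.

B: Now the calculation. How long is C1-C5 at each point?

A: The optimised structures have C1-C5 measuring 1.59 Å at the reactant end of the path and C1-C5 measuring 2.16 Å at the transition state. The forecast of 2.12 Å for C1-C5 was 0.04 Å too short, which counts as a hit.

B: How high is the climb from the reactant?

A: Energies are given in electronic energy at ωB97M-V/def2-TZVP//B3LYP-D3(BJ)/def2-SVP in the gas phase and a barrier is counted from the reactant at its lowest located minimum, unless something else is named. The calculation gives a barrier that comes to 30.1 kcal/mol above the reactant at its lowest located minimum, in electronic energy at ωB97M-V/def2-TZVP//B3LYP-D3(BJ)/def2-SVP in the gas phase. The blind forecast of 29.5 kcal/mol for the barrier in electronic energy above the reactant at its lowest located minimum at ωB97M-V/def2-TZVP//B3LYP-D3(BJ)/def2-SVP in the gas phase was 0.6 kcal/mol too low, which counts as a hit.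

B: What lies on the other side of the saddle point?

A: The path has a single stage. The step comes with a -12.5 kcal/mol reaction energy between the reactant and the product, each at its lowest located minimum, in electronic energy at ωB97M-V/def2-TZVP//B3LYP-D3(BJ)/def2-SVP in the gas phase.

B: Can we look at the electrons along the way? What charges do the two ends of the breaking bond carry?

A: The charges are IAO charges and the bond orders are of Wiberg's kind, in the IAO basis, at B3LYP-D3(BJ)/def2-SVP. The calculation has -0.08 e on C1 at the reactant end of the path and -0.09 e on C1 at the transition state. The other end carries -0.10 e on C5 at the reactant end of the path and -0.13 e on C5 at the transition state.

B: How far have the bonds come at the saddle point?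

A: The computed structure has C1-C5 with a bond order of 0.54, and C1-C5 has covered 47% of the way to its product bond order. The remaining ring bonds show C1-C4 with a bond order of 1.29, C6-C5 with a bond order of 1.26 and C4-C6 with a bond order of 1.65. As for its place on the path, the blind forecast that the transition state would be central holds: the saddle point is central.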